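In `C#[C:7][N:1](O)[C:3](N)=[O:9]>>C#[C:7][O:9]/[C:3](N)=[N:1]/O`, the bond C7-O9 has to be made and the bond N1-C7 has to be broken. The bonds that change in this step: a carbon-oxygen bond forms, a carbon-nitrogen bond breaks, a carbon-nitrogen single bond becomes a double bond and a carbon-oxygen double bond becomes a single bond; the members of its class, steps that start from one molecule, drawn from two public data sets and recomputed here, share this pattern. The sorting looks at the changing bonds and at which of them share an atom, at nothing beyond in the molecule; the members hold up to 10 non-hydrogen atoms. The reactant `C#[C:7][N:1](O)[C:3](N)=[O:9]` is a urea with two substituents on one nitrogen: N1 carries a hydroxy group, the ethynyl group through its carbon C7, and the carbonyl carbon C3, and it has three single bonds and no hydrogen. C3 carries N1, an unsubstituted amino group and the carbonyl oxygen O9, which is doubly bonded to C3 and has no other partner. C7 is an alkyne carbon, triply bonded to the terminal carbon, which holds the only carbon-hydrogen bond of the molecule. The four reacting atoms form a chain, C7, N1, C3, O9, and C7-O9 joins its two ends. At the saddle point these atoms form a ring of four atoms. N1-C7 breaks in the same step, N1-C3 rises to a double bond and C3-O9 drops to a single bond. In the product `C#[C:7][O:9]/[C:3](N)=[N:1]/O`, O9 bears the ethynyl group and a single bond to C3, and N1 bears the hydroxy group and a double bond to C3. One level throughout, B3LYP-D3(BJ)/def2-SVP, gas phase, geometries and harmonic frequencies included; in this class one molecule passes through the saddle point; each barrier is taken from the minimum at the reactant end of the path. At absolute zero the vibrations still hold energy, the zero-point energy; its change up to the saddle point corrects the electronic barrier. This step has an electronic barrier of 66.5 kcal/mol; with zero-point energy it stands at 64.9 kcal/mol: a correction of -1.6 kcal/mol. Over 111 counted steps of the class: a median correction of -2.5 kcal/mol, -2.8 kcal/mol to -1.6 kcal/mol for four in five; this step's correction lies at the upper end of that range. With only the electronic barrier of a further step in hand: take off 2.5 kcal/mol, keep 0.9 kcal/mol as margin; at least four of five counted steps lay inside. For this step the median correction gives 64.0 kcal/mol, the computed barrier 64.9 kcal/mol: a gap of 0.9 kcal/mol, inside the margin.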